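Which bonds change in the step `COC(OC)[C:1]1=[CH:9][CH:8]=[CH:5][C@@:7]1(C)[CH:2]=O>>COC(OC)[C:1]1=[C:7](C)[C@H:5]([CH:2]=O)[CH:8]=[CH:9]1`, and how high is its barrier at each of four levels of theory?

C2-C5 has to form and C2-C7 has to break. C2 is the aldehyde carbon. On the left it is bound to C7, the ring carbon that also carries the methyl group; on the right it is bound to C5, the neighbour of C7 in the five-membered ring. The ring itself keeps its five carbons, but its double bonds are redrawn. C7-C1 rises to a double bond, and so does C8-C9, while C5-C8 and C9-C1 each drop to a single bond. C1 keeps its dimethoxymethyl group, and C7 keeps its methyl group.

The step drawn here, read from left to right, is a [1,5]-sigmatropic shift of an acyl group around a cyclopentadiene ring.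

The saddle point and the minima on both sides were optimised at B3LYP-D3(BJ)/def2-SVP, and every other level is a single point on those structures. How high is the saddle point, and what does each level make of it?

Unless something else is named, barriers are counted from the reactant at its lowest located minimum and given in electronic energy, in the gas phase, at B3LYP-D3(BJ)/def2-SVP. The climb from the reactant comes out as a 14.0 kcal/mol barrier above the reactant at its lowest located minimum, in electronic energy at B3LYP-D3(BJ)/def2-SVP in the gas phase. For the whole step the calculation has a reaction energy of -0.4 kcal/mol between the reactant and the product, each at its lowest located minimum, in electronic energy at B3LYP-D3(BJ)/def2-SVP in the gas phase.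

Next the functional stays and the basis set changes. What does B3LYP-D3(BJ)/def2-TZVP give? Its single points yield a 13.7 kcal/mol barrier above the reactant at its lowest located minimum, in electronic energy at B3LYP-D3(BJ)/def2-TZVP//B3LYP-D3(BJ)/def2-SVP in the gas phase. The step as a whole comes to a reaction energy of -1.1 kcal/mol between the reactant and the product, each at its lowest located minimum, in electronic energy at B3LYP-D3(BJ)/def2-TZVP//B3LYP-D3(BJ)/def2-SVP in the gas phase. From B3LYP-D3(BJ)/def2-SVP to B3LYP-D3(BJ)/def2-TZVP//B3LYP-D3(BJ)/def2-SVP the barrier, counted from the reactant at its lowest located minimum, moves by 0.3 kcal/mol: the two values count as about the same; both barriers are in electronic energy in the gas phase.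

The second functional enters with M06-2X/6-31G(d). On the same structures the calculation yields a 13.2 kcal/mol barrier above the reactant at its lowest located minimum, in electronic energy at M06-2X/6-31G(d)//B3LYP-D3(BJ)/def2-SVP in the gas phase. For reactant and product it has a reaction energy of -0.2 kcal/mol between the reactant and the product, each at its lowest located minimum, in electronic energy at M06-2X/6-31G(d)//B3LYP-D3(BJ)/def2-SVP in the gas phase. From B3LYP-D3(BJ)/def2-SVP to M06-2X/6-31G(d)//B3LYP-D3(BJ)/def2-SVP the barrier, counted from the reactant at its lowest located minimum, moves by 0.8 kcal/mol: the two values count as about the same; both barriers are in electronic energy in the gas phase.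

One level remains: the second functional stays and the basis set changes. What does M06-2X/6-311+G(d,p) give? Its single points yield a 13.3 kcal/mol barrier above the reactant at its lowest located minimum, in electronic energy at M06-2X/6-311+G(d,p)//B3LYP-D3(BJ)/def2-SVP in the gas phase. The step as a whole comes to a reaction energy of -0.1 kcal/mol between the reactant and the product, each at its lowest located minimum, in electronic energy at M06-2X/6-311+G(d,p)//B3LYP-D3(BJ)/def2-SVP in the gas phase. From B3LYP-D3(BJ)/def2-SVP to M06-2X/6-311+G(d,p)//B3LYP-D3(BJ)/def2-SVP the barrier, counted from the reactant at its lowest located minimum, moves by 0.7 kcal/mol: the two values count as about the same; both barriers are in electronic energy in the gas phase.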